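`COC(=O)O[CH:1]=[CH2:6].C1CC1[C:10](=[O:2])[O:7][OH:4]>>COC(=O)O[C@@H:1]1[CH2:6][O:4]1.C1CC1[C:10]([OH:2])=[O:7]`

`[CH2:6]=[CH2:1].C1CC1[C:10](=[O:2])[O:7][OH:4]>>[CH2:6]1[CH2:1][O:4]1.C1CC1[C:10]([OH:2])=[O:7]`

The pair shown is made of two reactions of a single class: each time, from left to right as drawn, an epoxidation of an alkene by a peracid (the Prilezhaev reaction).

Both reactions start from the same peracid, `O=C(OO)C1CC1`, and end with the same carboxylic acid, `O=C(O)C1CC1`. Beside the peracid on the left-hand side stands the alkene `C=COC(=O)OC` in the methoxycarbonyloxy member and the alkene `C=C` in the hydrogen member. Beside the carboxylic acid on the right-hand side stands the epoxide `COC(=O)O[C@@H]1CO1` in the methoxycarbonyloxy member and the epoxide `C1CO1` in the hydrogen member. Each epoxide is a three-membered ring of two carbons and one oxygen.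

In both reactions the right-hand side has three bonds that the left-hand side lacks: C6-O4 and C1-O4, which tie the outer peroxy oxygen to both alkene carbons, and H4-O2, which puts the acid hydrogen on the oxygen of the old carbonyl group. O4-H4 and O4-O7 are gone. C6-C1 is double on the left-hand side and single on the right-hand side. C10-O2 is also double on the left-hand side and single on the right-hand side, while O7-C10 is single on the left-hand side and double on the right-hand side.

The one group that is changed stands on C1. In the methoxycarbonyloxy member C1 carries the methoxycarbonyloxy group, bonded through an oxygen; in the hydrogen member a hydrogen stands in that place. On the right-hand side the group is still on C1, now a ring carbon of the epoxide. On both sides it sits directly on an atom whose bonds change.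

Both reaction energies are defined alike: the difference between the separate, relaxed molecules of the two sides, with the left-hand side subtracted; which member has the lower, that is the more negative, reaction energy is said only for differences above 1.0 kcal/mol; the structures of reactants and products were optimised once, at B3LYP-D3(BJ)/def2-SVP, and both levels use them; only the level changes; the reaction energies stay electronic and in the gas phase.

The methoxycarbonyloxy member has a reaction energy of -48.1 kcal/mol at B3LYP-D3(BJ)/def2-SVP, the hydrogen member one of -46.1 kcal/mol: the methoxycarbonyloxy member is lower in reaction energy by 2.0 kcal/mol.

At ωB97M-V/def2-TZVP the methoxycarbonyloxy member shows a reaction energy of -50.5 kcal/mol, the hydrogen member one of -47.8 kcal/mol: the methoxycarbonyloxy member is lower in reaction energy by 2.7 kcal/mol.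

The difference, the hydrogen member's reaction energy less the methoxycarbonyloxy member's, is what a formal exchange would cost or give: the hydrogen member's reaction forwards together with the methoxycarbonyloxy member's backwards.

As the level changes, the methoxycarbonyloxy member's reaction energy shifts by -2.4 kcal/mol, the hydrogen member's by -1.7 kcal/mol; the difference was +2.0 kcal/mol and becomes +2.7 kcal/mol: a change of 0.7 kcal/mol.

The count for this class covers 756 pairs built from 492 reactions: the median shift of a reaction energy is 1.8 kcal/mol in size, the median change of a difference 0.2 kcal/mol; eight in ten differences change by 0.5 kcal/mol or less; ranking is possible at B3LYP-D3(BJ)/def2-SVP for 418 pairs: at ωB97M-V/def2-TZVP the ranking comes out the same in 390, opposite in none, too close to call in 28; this pair was itself counted for the class.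

For one more pair from the class, take the difference at ωB97M-V/def2-TZVP to be its value at B3LYP-D3(BJ)/def2-SVP: within 0.5 kcal/mol of that value eight times out of ten; the ranking is kept in 390 of 418 ranked pairs; a difference changes by 0.2 kcal/mol in the median, a reaction energy on its own shifts by 1.8 kcal/mol: at least twice as much; the 0.5 kcal/mol reflects how the differences scatter, not how accurate either level is.

For this pair the rule is off by 0.7 kcal/mol, a miss outside the 0.5 kcal/mol that covers eight pairs in ten; the ranking is the same both times: the methoxycarbonyloxy member lies lower at B3LYP-D3(BJ)/def2-SVP and at ωB97M-V/def2-TZVP.

How often such an estimate holds was counted on some computed cases of the class; for further cases it may hold less often.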